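Take the step `[C:9](C[C@@H](C)CC[C@@]1(C)[C@@H](C(=O)C[C@]2(C)[C@@H]1CC(=O)C=C2C)C)([O-:4])=O.[CH3:7][Br:1]>>C([C:9]([O:4][CH3:7])=O)[C@H](CC[C@]1([C@H](C)C(=O)C[C@]2(C(=CC(C[C@@H]21)=O)C)C)C)C.[Br-:1]`: O4-C7 has to be made and C7-Br1 has to be broken. The change drawn is a displacement of halide from an alkyl halide by a carboxylate. In the reactants the negative charge is drawn on O4, which is bonded to C9 at the end of the side chain, and C7 is the methyl carbon carrying Br1. In the products O4 is bonded to C7, the acid end has become a methyl ester, and Br1 stands alone as bromide. The two fused six-membered rings and their two ketone groups are drawn the same on both sides.

As a synthetic chemist I want one number for this step, but what does "the barrier" mean here? How high is it, in which kind of energy, and counted from what?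

For the numbers, counting starts at the separated molecules, in gas-phase electronic energy, where nothing else is named. The structures and energies stem from a neural network potential named OrbMol v2. On that convention this step shows a 4.8 kcal/mol barrier above the isolated molecules, in electronic energy. The path started from one starting conformer.

The same saddle point can be quoted in other ways. Low modes are treated here after Grimme: each vibration gets an entropy between that of a harmonic oscillator and that of a free rotor, nearer the rotor the softer the vibration, while zero-point energy and enthalpy stay harmonic. Next comes a 17.2 kcal/mol barrier above the separated molecules, in free energy (1 atm, 298 K, Grimme's treatment of low modes). Put as a shift, the barrier from the separated molecules rises by 12.4 kcal/mol once free energy replaces electronic energy.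

A barrier also needs a zero. Now take the other one, with the two partners held as one unit. The saddle point then carries a 13.5 kcal/mol barrier above the complex of both partners, in electronic energy. The electronic barrier is 8.7 kcal/mol higher from the complex of the two partners than from the separate molecules. Its free-energy counterpart is a 15.7 kcal/mol barrier above the two partners' complex, in free energy. The potential approximates ωB97M-V/def2-TZVPD.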